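The forecaster could see the structures, the bonds that change, the level and the medium. It could see no number of the calculation. I start from the same place. The reaction as drawn: `C=[C:5]([O:7]N)[C@H:6](N)[O:1]C>>C=[C:5]([O:1]C)[C@@H:6](N)[O:7]N`. I read the left side slowly. C5 carries a methylene group through its double bond. C5 also carries the aminooxy group through O7. C6 is the neighbouring carbon. C6 bears an amino group, a hydrogen and the methoxy group through O1. Now the right side. The methoxy group sits on C5 and the aminooxy group sits on C6. So the two oxygen groups trade places. I do the bookkeeping. C6-O1 breaks. C5-O7 breaks. C6-O7 forms. C5-O1 forms. Four bonds change in one step, and C5, C6, O1 and O7 make up a ring of four atoms at the transition state.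

What can be reasoned from that alone? The forecaster pictured both oxygens bridging C5 and C6 at once. It reasoned that oxygen would hold its electrons tightly. It expected poor bridging from such atoms. It judged that the amino group on C6 and the vinyl group at C5 would help only somewhat. It concluded that the barrier would stay out of ready reach. The forecaster thought that reactant and product would be near-mirrors of one another. It expected the two ends of the path to lie close in energy. It inferred that the transition state would sit near the midpoint of the path. It expected a central transition state. The forecaster reasoned that trigonal C5 would resist pyramidalization. It expected C5-O1 to be a bit longer than C6-O7 at the transition state.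

I turn to the calculation now. It locates a saddle point with a single imaginary frequency of 761i cm-1. The path runs in one stage. I commit to that picture and move on to the geometry.

I take the new bond at C6. The optimised path has a C6-O7 distance of 1.43 Å at the product end of the path and a C6-O7 distance of 2.12 Å at the transition state. The forecast of 2.00 Å for C6-O7 is 0.12 Å shorter than the calculated value and counts as a hit. Now the new bond at C5. The same path has a C5-O1 distance of 1.36 Å at the product end of the path and a C5-O1 distance of 1.96 Å at the transition state. The forecast of 2.10 Å for C5-O1 is 0.14 Å longer than the calculated value and counts as a hit. I set the pair side by side: C5-O1 at the transition state, 1.96 Å, is shorter than C6-O7, 2.12 Å. The forecast that C5-O1 would be the longer of the two does not hold.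

Then the two bonds that break. For these I take a C6-O1 distance of 1.42 Å at the reactant end of the path and a C5-O7 distance of 1.37 Å. The saddle point has a C6-O1 distance of 2.10 Å at the transition state and a C5-O7 distance of 1.97 Å. C5-O7 at the transition state, 1.97 Å, is shorter than C6-O1, 2.10 Å.

Now the height of that saddle point. One convention covers every energy from here on: barriers are counted from the minimum at the reactant end of the path; unless something else is named they are given in electronic energy, in the gas phase, at ωB97M-V/def2-TZVP//B3LYP-D3(BJ)/def2-SVP. The climb comes out as a 96.5 kcal/mol barrier in electronic energy above the minimum at the reactant end of the path at ωB97M-V/def2-TZVP//B3LYP-D3(BJ)/def2-SVP in the gas phase. The blind forecast of 55.0 kcal/mol for the barrier in electronic energy above the minimum at the reactant end of the path at ωB97M-V/def2-TZVP//B3LYP-D3(BJ)/def2-SVP in the gas phase lies 41.5 kcal/mol under the calculated value. Across the whole step I find a -1.9 kcal/mol reaction energy in electronic energy between the minima at the two ends of the path at ωB97M-V/def2-TZVP//B3LYP-D3(BJ)/def2-SVP in the gas phase.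

Next I ask how far each bond has come. The bond orders are of Wiberg's kind, in the IAO basis and the charges are IAO charges, at B3LYP-D3(BJ)/def2-SVP. The new bonds carry a bond order of 0.20 for C6-O7 at the transition state and a bond order of 0.34 for C5-O1. The old bonds keep a bond order of 0.22 for C6-O1 and a bond order of 0.35 for C5-O7. I put those on the scale of each bond's whole change. C6-O7 has covered 19% of the way to its product bond order, and C5-O1 has covered 30% of the way to its product bond order. C6-O1 has covered 78% of the way to its product bond order, and C5-O7 has covered 68% of the way to its product bond order.

I check the sequence at each carbon in turn. Along the path C6-O1 changes before C6-O7, and along the path C5-O1 lags behind C5-O7. The motion at the saddle point comes next. C5-O7 makes up 40% of the stretching of the four forming and breaking bonds in the imaginary mode, and C5-O1 makes up 37% of the stretching of the four forming and breaking bonds in the imaginary mode.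

Then the two oxygens. I note O1 with a charge of -0.40 e at the reactant end of the path and O1 with a charge of -0.55 e at the transition state. Its partner shows O7 with a charge of -0.27 e at the reactant end of the path and O7 with a charge of -0.47 e at the transition state.

One last look at all four bonds at once. They show a synchronicity of 0.67 at the transition state. On average the four forming and breaking bonds stand at 49% of their change in bond order at the transition state. The blind forecast that the transition state would be central holds: this is a central transition state.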